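The bonds to be made in `[CH:6]#[N+:2][NH-:4].COC[C:1](C)=[CH2:7]>>COC[C@:1]1(C)[NH:4][N:2]=[CH:6][CH2:7]1` are C6-C7 and N4-C1, and none is drawn as broken. As drawn, from left to right, this step is a 1,3-dipolar cycloaddition of a nitrile imine to an alkene. One reactant, `[CH:6]#[N+:2][NH-:4]`, is a chain of three heavy atoms: C6 bears one hydrogen and is drawn triple-bonded to N2, which carries the formal positive charge, while N4 bears one hydrogen and the formal negative charge. The alkene `COC[C:1](C)=[CH2:7]` has a methylene end, C7, double-bonded to C1, and C1 carries a methyl group and a methoxymethyl group. In the product `COC[C@:1]1(C)[NH:4][N:2]=[CH:6][CH2:7]1` both formal charges are gone. C7-C1 drops to a single bond, and C6-N2 is drawn as a double bond. C6, N2, N4, C1 and C7 make up a ring of five atoms, and C1 is drawn as a stereocentre with one configuration. Every barrier here is an electronic energy at B3LYP-D3(BJ)/def2-SVP; every barrier is taken from the separated molecules; the structures are the gas-phase ones throughout, and a solvent model is laid on them in single-point calculations. In the gas phase this step's barrier is 4.7 kcal/mol; in a conductor-like polarizable continuum model of acetonitrile it is 7.1 kcal/mol; the shift with the change of medium is +2.4 kcal/mol. Among the steps counted for the class, 217 in all, a median shift of +2.2 kcal/mol is found, and a span of +1.4 kcal/mol to +3.0 kcal/mol for eight of ten; this step, itself counted, lies within that span. Should a further step of the class come up, the barrier in the gas phase plus 2.2 kcal/mol serves as the estimate of the one in the conductor-like model of acetonitrile, plus or minus 0.8 kcal/mol, the farthest that the span runs from its median; the margin takes up the spread of the shift: how near a continuum model comes to a real solvent is another matter. Carried out on this step, the rule gives 4.7 kcal/mol plus 2.2 kcal/mol, that is 6.9 kcal/mol; the barrier computed in the conductor-like model of acetonitrile is 7.1 kcal/mol, and that leaves 0.2 kcal/mol, inside the margin; without the 2.2 kcal/mol of the rule the gap is 2.4 kcal/mol.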